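The forecaster thought first of a shift of one carbon from nitrogen to carbon. The drawn structures say what must change. The reactant `C/[C:3](=N/O)[NH:6][CH:1]=[CH2:9]` has N6 bonded to C3, the carbon that bears the methyl group and the hydroxyimino group, and to C1 of a vinyl group. The product `[H]/[N:6]=[CH:1]/[CH2:9]/[C:3](C)=N\O` has C3 bonded to C9, now a methylene carbon, and N6 is an imine nitrogen. Between the two pictures C9-C3 forms and C3-N6 breaks. C1-N6 rises to a double bond, and C9-C1 drops to a single bond. The four reacting atoms N6, C1, C9 and C3 make up a ring of four atoms at the transition state.

The forecaster reasoned that a shift squeezed into such a small ring would lack good orbital overlap and should cost a great deal of energy. It thought that some charge separation between the nitrogen and the oxime carbon could ease the cost below that of an unassisted shift. The breaking bond was expected to be stretched well past a normal single bond. The forming bond should, in the forecaster's view, be somewhat longer again, since it reasoned that contacts between two carbons are longer than those between carbon and nitrogen. The forecaster judged the two sides to be close in energy and expected both bonds to be made and broken to a like degree, so that the transition state should be central.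

Now the geometry of the saddle point. The calculation gives 1.99 Å for C9-C3 and 1.61 Å for C3-N6 at the transition state. A word on definitions comes next: the bond orders are of Wiberg's kind, in the IAO basis and the charges are IAO charges, at B3LYP-D3(BJ)/def2-SVP on the data set's geometries. In the four-membered ring the calculation finds C9-C3 with a bond order of 0.51 at the transition state and C3-N6 with a bond order of 0.73. The two bonds that only change their order come out as C1-N6 with a bond order of 1.68 and C9-C1 with a bond order of 1.18. On how far each of the forming and breaking bonds has changed: C9-C3 has made 52% of its change in bond order, and C3-N6 has made 35% of its change in bond order. On the pair as a whole: the two forming and breaking bonds have made 43% of their change in bond order on average. On the question of charge separation, the calculation gives a charge of 0.24 e on C3, a charge of -0.23 e on N6 and a charge of -0.44 e on C9.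

How high is the saddle point? On the convention for the energies: what follows is electronic energy at B3LYP-D3/TZVP in the gas phase wherever nothing else is named, with each barrier counted from the reactant as the data set optimised it on its own. Bond orders and charges are ours, at B3LYP-D3(BJ)/def2-SVP on the geometries of the RGD1 data set; the energies are that set's own, at B3LYP-D3/TZVP; the set assigned the saddle point to this reaction with a trained classifier, and it reports no path followed from it at a DFT level. The calculation gives a 76.0 kcal/mol barrier in electronic energy at B3LYP-D3/TZVP in the gas phase (above the reactant as the data set optimised it on its own). Between the two sides it gives a 5.3 kcal/mol reaction energy in electronic energy at B3LYP-D3/TZVP in the gas phase (between the molecules of the two sides, each as the data set optimised it on its own). At this level the calculation puts the product further uphill than the forecast of two sides close in energy suggested. For the way back it gives a reverse barrier in electronic energy at B3LYP-D3/TZVP in the gas phase (above the product as the data set optimised it on its own) that comes to 70.7 kcal/mol.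

Then the verdicts, item by item. On the barrier: the blind forecast of 49.0 kcal/mol for the barrier in electronic energy at B3LYP-D3/TZVP in the gas phase (above the reactant as the data set optimised it on its own) came out 27.0 kcal/mol too low. On the forming bond: the blind forecast of 2.15 Å for C9-C3 at the transition state came out 0.16 Å too long. On the breaking bond: the forecast of 2.02 Å for C3-N6 came out 0.41 Å too long. On the position of the transition state: the blind forecast that the transition state would be central holds: this is a central transition state.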